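Which bonds have to be made and broken to get from one side to the other in `FC(F)(F)[C:3]([CH:8]=[C:6]=[O:4])=[O:2].C[Si](C)(C)[C:7]#[CH:10]>>C[Si](C)(C)[c:7]1[c:6](=[O:4])[cH:8][c:3](C(F)(F)F)[o:2][cH:10]1`, and what does each molecule bring to the step?

As drawn, from left to right, this step is a [4+2] cycloaddition of an alpha-oxoketene with an alkyne to a 4H-pyran-4-one. Two bonds have to be made, O2-C10 and C6-C7, and no pair of bonded atoms comes apart, so the rest of the change lies in the multiple bonds already there. Take the left side. The alpha-oxoketene `FC(F)(F)[C:3]([CH:8]=[C:6]=[O:4])=[O:2]` is an open chain. C3 is a ketone carbon, with O2 doubly bonded to it and a trifluoromethyl group on it. C3 is singly bonded to C8, which carries one hydrogen, and C8 is doubly bonded to C6, the ketene carbon, which in turn is doubly bonded to O4. The alkyne `C[Si](C)(C)[C:7]#[CH:10]` has its triple bond between C10 and C7; C10 carries a hydrogen and C7 carries a trimethylsilyl group.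

On the right stands a single molecule, `C[Si](C)(C)[c:7]1[c:6](=[O:4])[cH:8][c:3](C(F)(F)F)[o:2][cH:10]1`, with a six-membered ring of C7, C6, C8, C3, O2 and C10, in which O2 is the one ring oxygen and C6 is a carbonyl carbon with O4 outside the ring. O2-C3 drops to a single bond, and so does C8-C6. C3-C8 rises to a double bond. C10-C7 goes from a triple to a double bond. The new C6-C7 bond puts the carbon with the trimethylsilyl group right beside the carbonyl carbon, and the new O2-C10 bond puts the alkyne carbon with the hydrogen on the ring oxygen.

The geometries come from B3LYP-D3(BJ)/def2-SVP and stay the same at both levels; all energies are electronic energies in the gas phase; each reaction energy is taken between the separate, relaxed molecules of the two sides. The reaction energy of this step is -60.3 kcal/mol at B3LYP-D3(BJ)/def2-SVP, -50.9 kcal/mol at B3LYP-D3(BJ)/def2-TZVP, a shift of +9.4 kcal/mol. Among the 277 steps counted for this class, the shift has a median of +7.7 kcal/mol, eight of ten from +7.0 kcal/mol to +8.8 kcal/mol; among those counted, this step lies over that span. With a further step of this class in hand, the estimate of the reaction energy at B3LYP-D3(BJ)/def2-TZVP is the value at B3LYP-D3(BJ)/def2-SVP plus 7.7 kcal/mol, give or take 1.1 kcal/mol (how far that span reaches from its median); what the margin covers is the shift's spread among the counted steps, not the error of either level. On this step: -60.3 kcal/mol plus 7.7 kcal/mol gives -52.6 kcal/mol, against -50.9 kcal/mol at B3LYP-D3(BJ)/def2-TZVP, 1.7 kcal/mol away, outside the margin.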